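`CC/[C:2]([CH:7]=[CH2:9])=[CH:3]/[C:6](C)=[C:5]=O`

The question is how high the barrier of the step below is, and what each way of quoting that barrier counts. The reacting atoms sit at the two ends of one chain. C5 is the ketene carbon: it bears the oxygen and is doubly bonded to C6, which carries a methyl group. C9 is the methylene end of a vinyl group on C2, and C2 also carries an ethyl group. Between C6 and C2 stands C3, with one hydrogen.

Drawn in full, the step is `CC/[C:2]([CH:7]=[CH2:9])=[CH:3]/[C:6](C)=[C:5]=O>>CC[C:2]1=[CH:7][CH2:9][C:5](=O)[C:6](C)=[CH:3]1`. C5-C9 forms. C5-C6 drops to a single bond, C7-C9 drops to a single bond, and C3-C2 drops to a single bond. C6-C3 rises to a double bond, and C2-C7 rises to a double bond. The product holds a six-membered ring that carries the carbonyl oxygen, the methyl group and the ethyl group. The step drawn here, read from left to right, is a six-electron ring closure of a dienylketene to a cyclohexa-2,4-dienone.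

How high is its saddle point above the reactant? How far does that figure move from one kind of energy to the next? Throughout, the level is ωB97M-V/def2-TZVP//B3LYP-D3(BJ)/def2-SVP in the gas phase and the energies are given in electronic energy, unless something else is named; a barrier is counted from the reactant at its lowest located minimum. The calculation finds a barrier in electronic energy above the reactant at its lowest located minimum at ωB97M-V/def2-TZVP//B3LYP-D3(BJ)/def2-SVP in the gas phase that comes to 12.5 kcal/mol.

The first correction is the zero-point energy of the vibrations. With it, the step shows a barrier in electronic energy with zero-point energy above the reactant at its lowest located minimum at ωB97M-V/def2-TZVP//B3LYP-D3(BJ)/def2-SVP in the gas phase that comes to 11.9 kcal/mol. Next in line is enthalpy. Here the step has a barrier in enthalpy above the reactant at its lowest located minimum at ωB97M-V/def2-TZVP//B3LYP-D3(BJ)/def2-SVP in the gas phase that comes to 11.3 kcal/mol. Seen as a shift, going from electronic energy to enthalpy at B3LYP-D3(BJ)/def2-SVP in the gas phase lowers the barrier, counted from the reactant at its lowest located minimum, by 1.2 kcal/mol.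

The free energy of activation is the difference in Gibbs free energy between the saddle point and the reactant, the quantity that enters the rate constant of a step through an exponential. The harmonic treatment of the vibrations leads to a barrier in free energy (harmonic, 1 atm) above the reactant at its lowest located minimum at ωB97M-V/def2-TZVP//B3LYP-D3(BJ)/def2-SVP in the gas phase that comes to 12.8 kcal/mol. What does the treatment of the low modes change? Under the scheme of Grimme the step has a barrier in free energy (low modes after Grimme, 1 atm) above the reactant at its lowest located minimum at ωB97M-V/def2-TZVP//B3LYP-D3(BJ)/def2-SVP in the gas phase that comes to 12.6 kcal/mol. And what does the standard state change? For the harmonic treatment the calculation arrives at a barrier in free energy (harmonic, 1 M) above the reactant at its lowest located minimum at ωB97M-V/def2-TZVP//B3LYP-D3(BJ)/def2-SVP in the gas phase that comes to 12.8 kcal/mol. For the scheme of Grimme the step shows a barrier in free energy (low modes after Grimme, 1 M) above the reactant at its lowest located minimum at ωB97M-V/def2-TZVP//B3LYP-D3(BJ)/def2-SVP in the gas phase that comes to 12.6 kcal/mol.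

Where does the step lead? The step has a reaction energy in electronic energy between the minima at the two ends of the path at ωB97M-V/def2-TZVP//B3LYP-D3(BJ)/def2-SVP in the gas phase that comes to -34.9 kcal/mol. The path shows a reaction energy in electronic energy between the minima at the two ends of the path at B3LYP-D3(BJ)/def2-SVP in the gas phase that comes to -34.9 kcal/mol.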